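How far must a single ring bond stretch before this four-membered ring lets go? On the board we have `CO[C@H:3]1[C:8](=O)[CH:5]=[C:6]1c1cc(F)cc(F)c1>>CO/[CH:3]=[C:6](/c1cc(F)cc(F)c1)[CH:5]=[C:8]=O`. As drawn, from left to right, this step is an electrocyclic ring opening of a cyclobutenone to a vinylketene.

Let us read the left side slowly. The ring is made of four carbons. Going round it, C3 is joined to C8 and C6, and C5 lies between C8 and C6, with a double bond from C5 to C6. C8 carries the carbonyl oxygen. C3 carries a methoxy group and a hydrogen, C5 carries a hydrogen, and C6 carries the difluorophenyl group.

Now the right side. The ring is gone, and an open chain runs from C3 through C6 and C5 to C8. One bond is drawn as breaking: C8-C3. Its two ends are the carbon bearing the methoxy group and the carbon bearing the carbonyl oxygen. Elsewhere the drawing redistributes the bonding: C5-C6 drops to a single bond, C6-C3 rises to a double bond, and C8-C5 rises to a double bond.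

That leaves us with open questions. Does the ring bond go alone, or do its neighbours shift with it? What happens to the charge at its two ends? Before we count anything, the charges are IAO charges and the bond orders are of Wiberg's kind, in the IAO basis, at B3LYP-D3(BJ)/def2-SVP.

Start with the stretch itself. In the calculation, the ring opens from a C8-C3 distance of 1.58 Å at the reactant end of the path to a C8-C3 distance of 2.10 Å at the transition state. How much of that bond is left at this point? C8-C3 stands at 56% of its change in bond order, with a bond order of 0.41 for C8-C3.

And the neighbours? The same structure has a bond order of 1.35 for C8-C5, a bond order of 1.22 for C6-C3 and a bond order of 1.33 for C5-C6.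

What about the ends of the breaking bond? At the carbonyl end we have C8 with a charge of 0.34 e at the reactant end of the path and then C8 with a charge of 0.37 e at the transition state. At the methoxy end we find C3 with a charge of 0.03 e at the reactant end of the path and then C3 with a charge of -0.01 e at the transition state.

Where between the two drawings does this structure lie? The saddle point is central. And the route there? The path runs in one stage.

For the energies, the level here is B3LYP-D3(BJ)/def2-TZVP//B3LYP-D3(BJ)/def2-SVP in the gas phase and the kind of energy electronic energy, save where another is named; a barrier is measured from the reactant at its lowest located minimum. How high is the climb? The calculation gives a barrier of 31.7 kcal/mol above the reactant at its lowest located minimum, in electronic energy at B3LYP-D3(BJ)/def2-TZVP//B3LYP-D3(BJ)/def2-SVP in the gas phase. And where does the step end? The computed profile closes with a -6.2 kcal/mol reaction energy between the reactant and the product, each at its lowest located minimum, in electronic energy at B3LYP-D3(BJ)/def2-TZVP//B3LYP-D3(BJ)/def2-SVP in the gas phase.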